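Study note, for rereading later. The forecaster could see the two structures, the bonds that change, the level and the medium; it could see no number of the calculation.

The step as drawn: `C[CH:3]=[N+:5]=[N-:4].CCOC(=O)[C:6]#[CH:8]>>CCOC(=O)[C:6]1=[CH:8][C@@H:3](C)[N:5]=[N:4]1`. The step drawn here, read from left to right, is a 1,3-dipolar cycloaddition of a diazo compound to an alkyne. Partner A is `C[CH:3]=[N+:5]=[N-:4]`, which bears C3, N4 and N5, and partner B is `[CH:8]#[C:6]C(=O)OCC`, which bears C6 and C8.

Reading the drawing: C3 carries the methyl group and one hydrogen, C6 carries the ester group, and C8 carries one hydrogen. C3-C8 and N4-C6 form, C3-N5 drops to a single bond, and C6-C8 drops from a triple to a double bond. The product ring holds five atoms: C3, N5, N4, C6 and C8.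

The forecaster reasoned that C3 would be the nucleophilic end of the dipole and N4 the electrophilic end. It reasoned that the ester group would polarise the triple bond and leave C8 the most electron-poor site. Partner A should behave as the electron-rich side and partner B as the electron-poor side. The forecaster reasoned that the filled orbital of partner A would meet the empty orbital of partner B, and it expected this to keep the barrier above the complex down. The forecaster judged diazo compounds to be among the more reactive dipoles, and it guessed its barrier from that. The forecaster expected C3-C8 to form ahead of N4-C6. It reasoned that N4 would be a weaker bond partner and that C6 would be less electrophilic than C8. It therefore guessed a shorter C3-C8 distance and a longer N4-C6 distance at the transition state. Both distances should stay well beyond their product values, and the alkyne should be only mildly bent. The forecaster concluded that the transition state would be early.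

Now the calculation. The path has a single stage, and the saddle point on it carries a single imaginary frequency of 405i cm-1. Take the carbon-carbon contact there: the optimised structure has a C3-C8 distance of 2.16 Å at the transition state. The forecast of 2.20 Å for C3-C8 turned out 0.04 Å too long, which counts as a hit. Then the carbon-nitrogen contact: the same structure has an N4-C6 distance of 2.53 Å. The forecast of 2.60 Å for N4-C6 turned out 0.07 Å too long, which counts as a hit. For scale, the path ends with a C3-C8 distance of 1.49 Å at the product end of the path and an N4-C6 distance of 1.43 Å.

Next, the height of the pass. Unless the sentence names something else, read every energy as enthalpy at ωB97M-V/def2-TZVP on geometries from B3LYP-D3(BJ)/def2-SVP in the gas phase and every barrier as measured from the complex of the two partners. The climb comes out as a barrier of 12.2 kcal/mol above the complex of the two partners, in enthalpy at ωB97M-V/def2-TZVP//B3LYP-D3(BJ)/def2-SVP in the gas phase. The blind forecast of 11.0 kcal/mol for the barrier in enthalpy above the complex of the two partners at ωB97M-V/def2-TZVP//B3LYP-D3(BJ)/def2-SVP in the gas phase turned out 1.2 kcal/mol too low, which counts as a hit. The step as a whole comes with a reaction energy that comes to -55.9 kcal/mol between the minima at the two ends of the path, in enthalpy at ωB97M-V/def2-TZVP//B3LYP-D3(BJ)/def2-SVP in the gas phase.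

How far have the bonds come at the saddle point? Bond orders are Wiberg bond orders in the IAO basis and charges are IAO charges, at B3LYP-D3(BJ)/def2-SVP. The forming bonds carry a bond order of 0.33 for C3-C8 at the transition state and a bond order of 0.16 for N4-C6. C3-C8 has made 32% of its change in bond order, and N4-C6 has made 15% of its change in bond order. The two forming bonds have made 24% of their change in bond order on average. Among the bonds already present in the partners, the same structure carries a bond order of 1.29 for C3-N5, a bond order of 2.53 for C8-C6 and a bond order of 2.34 for N5-N4. C3-C8 makes up 76% of the stretching of the two forming bonds in the imaginary mode. The blind forecast that the transition state would be early holds: this is an early transition state.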